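`C[Si:2](C)(C)[C:5](c1cccc(C#N)c1)=[O:8]>>C[Si:2](C)(C)[O:8][C:5]c1cccc(C#N)c1`

`C[Si:2](C)(C)[C:5](C1CCCC1)=[O:8]>>C[Si:2](C)(C)[O:8][C:5]C1CCCC1`

The pair shown is made of two reactions of a single class: from left to right as drawn, a 1,2-shift of silicon from carbon to oxygen in an acylsilane each time.

The single change between the two structures is the group on C5: the 3-cyanophenyl member carries a benzene ring with a cyano group there, and the cyclopentyl member carries a saturated five-membered carbon ring. Each reaction has one molecule on each side, and each right-hand molecule is an isomer of the left-hand one. On the left-hand side stands the acylsilane, in which C5 is double-bonded to O8 and singly bonded to Si2, a silicon atom with three methyl groups. On the right-hand side, Si2, O8 and C5 form a chain, with O8 in the middle, and C5 has two bonds as drawn. In both reactions Si2-O8 forms, Si2-C5 breaks and C5-O8 drops to a single bond. The changed group stands directly on C5, an atom whose bonds change, on both sides of each reaction. Its attached ring carbon lies two bonds from both Si2 and O8 on the left-hand side, and on the right-hand side two bonds from O8 and three from Si2. The cyano group of the 3-cyanophenyl member stands further off, on the ring position meta to that carbon.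

Lower means further towards the negative; at 1.0 kcal/mol or less apart, two reaction energies are too close to call; right-hand side less left-hand side, taken between the reactant and the product, each at its lowest located minimum: that is either member's reaction energy; what is compared throughout is the reaction energy at B3LYP-D3(BJ)/def2-SVP in the gas phase; the structures of reactants and products were optimised once, at B3LYP-D3(BJ)/def2-SVP, and their harmonic frequencies come from that level too; a molecule's zero-point-corrected energy takes in, beside the electronic energy, the energy that its harmonic vibrations keep at absolute zero.

The reaction energies in electronic energy are 28.0 kcal/mol (the 3-cyanophenyl member) and 30.6 kcal/mol (the cyclopentyl member): the 3-cyanophenyl member is lower in reaction energy by 2.6 kcal/mol.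

The 3-cyanophenyl member's reaction energy in the zero-point-corrected energy amounts to 27.2 kcal/mol, the cyclopentyl member's to 29.6 kcal/mol; the two differ by 2.4 kcal/mol, with the 3-cyanophenyl member the lower.

Subtracting the 3-cyanophenyl member's reaction energy from the cyclopentyl member's gives the energy of a formal exchange: the cyclopentyl member's reaction forwards, the 3-cyanophenyl member's backwards.

As the kind of energy changes, the 3-cyanophenyl member's reaction energy shifts by -0.8 kcal/mol, the cyclopentyl member's by -1.0 kcal/mol; that takes the difference from +2.6 kcal/mol to +2.4 kcal/mol: a change of 0.2 kcal/mol.

For 98 pairs from 80 reactions of the class, a reaction energy shifts by 0.7 kcal/mol in the median, a difference by 0.1 kcal/mol (sizes only); eight in ten differences change by 0.2 kcal/mol at most; ranking is possible in electronic energy for 47 pairs: in the zero-point-corrected energy the ranking comes out the same in 44, opposite in none, too close to call in 3; this pair is part of that count.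

If the pair is a new one of this class, take the difference as it stands in electronic energy and use that value in the zero-point-corrected energy: eight pairs out of ten stay within 0.2 kcal/mol; in 44 of the 47 ranked pairs the lower member stays the same; for a single reaction energy the median shift is 0.7 kcal/mol, two times the difference's 0.1 kcal/mol or more; whether the harmonic treatment is right in itself, these counts do not say.

This pair: a change of 0.2 kcal/mol in the difference, within the 0.2 kcal/mol that covers eight pairs in ten; and the 3-cyanophenyl member keeps the lower reaction energy from electronic energy to the zero-point-corrected energy.

How often such an estimate holds was counted on some computed cases of the class; for further cases it may hold less often.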